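In `[CH:2]1=[C:9](C2CCCC2)[CH2:7]C[CH2:5]1`, a cyclopentene, the one substituent is a cyclopentyl group on the alkene carbon C9, which is double-bonded to C2. Beyond their ring bonds, C5 and C7 carry hydrogen alone: H5 on C5 and H7 on C7 are the named atoms, each beside one further, unnamed hydrogen. The step as drawn is `C1CCC([C:9]2=[CH:2][CH2:5]C[CH2:7]2)C1>>C1CCC([C:9]2=[CH:7]C[CH:5]=[CH:2]2)C1.[H][H]`. As drawn, from left to right, this step is a loss of dihydrogen from a five-membered ring (a 1,4-elimination across the ring).

C5 and C7 are joined through C2 and C9 on one arc of the ring and through an unlabelled methylene carbon on the other. The new bond of the product side is H7-H5, the bond of the dihydrogen molecule `[H][H]`. Gone from that side are H7-C7 and C5-H5. The other product, `[CH:5]1=[CH:2][C:9](C2CCCC2)=[CH:7]C1`, is a cyclopentadiene with the cyclopentyl group on C9, an inner carbon of its diene. Within its ring, C7-C9 rises to a double bond and C2-C5 rises to a double bond, while C9-C2 drops to a single bond. C5 and C7, methylene carbons on the reactant side, are ring alkene carbons on the product side, each with one hydrogen.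

Everything here is at B3LYP-D3(BJ)/def2-SVP in the gas phase, the geometries and harmonic frequencies too; both reaction energies are taken between the separate, relaxed molecules of the two sides, the reactant side's energy being taken off the product side's; throughout this class one molecule becomes two. The correction of this step is -8.9 kcal/mol: its reaction energy is 32.7 kcal/mol in electronic energy and 23.8 kcal/mol with zero-point energy. Every vibration keeps some energy even at absolute zero, its zero-point energy; one molecule ends as two, so some vibrations have turned into free motion, and the product side holds less zero-point energy. For the 8,144 computed steps of whatever class in which one molecule becomes two, the largest with 24 non-hydrogen atoms, -3.8 kcal/mol is the median correction, and from -5.0 kcal/mol to -2.4 kcal/mol lie four in five; for any such step of a class not counted here: take 3.8 kcal/mol off its electronic reaction energy; margin 1.4 kcal/mol. Among 210 counted steps of this class the median correction is -7.7 kcal/mol; -8.9 kcal/mol to -7.6 kcal/mol holds four in five; the step told here stands at the lower end of that range. The reaction energy with zero-point energy of a further step of this class is estimated by its electronic reaction energy less 7.7 kcal/mol, the margin being 1.2 kcal/mol (how far that range reaches from its median); the margins told here describe the correction's spread, not the reaction energy's accuracy. The coarser rule, worked on this step, gives 28.9 kcal/mol where the calculation has 23.8 kcal/mol: 5.1 kcal/mol apart, outside the coarser rule's margin of 1.4 kcal/mol. The class's rule, worked likewise: 32.7 kcal/mol less 7.7 kcal/mol gives 25.0 kcal/mol, 1.2 kcal/mol from the computed 23.8 kcal/mol, inside the class's margin of 1.2 kcal/mol; the nearer estimate is the class's.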